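`N#CC[N:9]=[N+:7]=[N-:4].CC/[CH:3]=[CH:5]/C=O`

What happens when this azide meets this unsaturated aldehyde, and how high is the barrier of that step?

Read the groups off the drawing: a methylene group carrying a cyano group sits on N9 of the azide, while an ethyl group sits on C3 and an aldehyde group on C5 of the alkene, `N#CC[N:9]=[N+:7]=[N-:4].CC/[CH:3]=[CH:5]/C=O>>CC[C@@H:3]1[N:9](CC#N)[N:7]=[N:4][C@H:5]1C=O`.

The step drawn here, read from left to right, is a 1,3-dipolar cycloaddition of an azide to an alkene.

The azide is a chain of three nitrogens. N9 is its substituted end, bonded to the methylene carbon; N7 is the middle atom, with a formal positive charge; N4 is the terminal atom, with a formal negative charge. The other molecule is a five-carbon aldehyde. Its C3-C5 double bond stands directly next to the carbonyl group, and C5 is the alkene carbon bonded to the aldehyde carbon. C3 and C5 each carry one hydrogen, and the ethyl group and the aldehyde group are drawn trans across the double bond.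

Two bonds form in this step. N9-C3 forms between the substituted end of the azide and the ethyl-bearing carbon, and N4-C5 forms between the terminal nitrogen and the aldehyde-bearing carbon. C3-C5 drops to a single bond, and N9-N7 drops to a single bond as well. N7-N4 is drawn double on both sides of the arrow.

What is new in the product is a five-membered ring of C3, N9, N7, N4 and C5: N9 now bears three ring-and-chain bonds, to N7, C3 and the methylene carbon, C3 and C5 are both stereocentres, and the formal charges of the azide are gone.

Both barriers are electronic energies in the gas phase, counted from the separated molecules, on geometries from B3LYP-D3(BJ)/def2-SVP.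

The barrier of this step: 20.3 kcal/mol at M06-2X/def2-TZVP; 17.6 kcal/mol at ωB97M-V/def2-TZVP; the move, -2.7 kcal/mol.

Of its class 443 steps are computed alike: for them that move has a median of -2.4 kcal/mol, and eight of ten lie between -2.7 kcal/mol and -1.9 kcal/mol: this step lies at the lower edge of that span.

Add the class's median to a barrier at M06-2X/def2-TZVP: in eight of ten or more of these steps the sum lay within 0.5 kcal/mol of the barrier at ωB97M-V/def2-TZVP; on a next step of the class allow for as much.

This step's own sum, 17.9 kcal/mol, misses its barrier at ωB97M-V/def2-TZVP by 0.3 kcal/mol: within the allowance.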